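Which bonds have to be made and broken in `C[Se@@:5](=[O:1])[CH:2]1CC(C#N)(C#N)[CH2:8]1>>C[Se:5][OH:1].N#CC1(C#N)C[CH:2]=[CH:8]1`? The step drawn here, read from left to right, is a selenoxide syn elimination. You make one bond, H8-O1, and you break two, H8-C8 and C2-Se5. What are you starting from? The reactant is a four-membered carbon ring with a selenoxide on it. Se5 carries a methyl group, a double bond to O1 and a single bond to C2. C2 is a ring carbon with one hydrogen of its own. Its ring neighbour C8 is a methylene carbon, and H8 is one of its two hydrogens. Next to C8 stands the ring carbon with two cyano groups, and another methylene closes the ring back to C2. Where does H8 go? H8 passes from C8 to O1. At the saddle point, the reacting atoms H8, O1, Se5, C2 and C8 form a ring of five atoms. Se5-O1 drops to a single bond, and C8-C2 rises to a double bond. What comes out? You get two molecules: a four-membered ring with a double bond between C2 and C8, and a small selenium compound in which Se5 holds the methyl group and O1, and O1 holds the former H8. A barrier is counted from the reactant at its lowest located minimum; the level is B3LYP-D3(BJ)/def2-SVP throughout, and the kind of energy is electronic; the structures are the gas-phase ones throughout, and a solvent model is laid on them in single-point calculations. From a conductor-like polarizable continuum model of acetonitrile to the SMD (solvation model based on density) continuum model of acetonitrile this step's barrier goes from 21.8 kcal/mol to 21.4 kcal/mol; the shift with the change of model is -0.4 kcal/mol. Across the 148 steps counted in this class, the median of the shifts is -0.4 kcal/mol, and -0.7 kcal/mol to -0.1 kcal/mol is the span of eight in ten; this step does not belong to those counted and lies within that span. When a further step of the class is taken up, take 0.4 kcal/mol off its barrier in the conductor-like model of acetonitrile to estimate the one in the SMD model of acetonitrile; the margin that goes with the estimate is 0.3 kcal/mol, the span's greatest distance from the median; such a margin leaves each model's own error aside; the margin of this class is larger than half of its median shift (0.3 kcal/mol against 0.4 kcal/mol): in eight of ten counted steps the barrier shifts the same way, by -0.7 kcal/mol at one end and -0.1 kcal/mol at the other, so the class gives the direction and not the size. For the step at hand, 21.8 kcal/mol less 0.4 kcal/mol gives 21.4 kcal/mol, the very value computed in the SMD model of acetonitrile, to the tenth; with nothing taken off the gap would be 0.4 kcal/mol. On the same geometries the more reliable ωB97M-V/def2-TZVP puts this step's gas-phase barrier 7.3 kcal/mol higher than B3LYP-D3(BJ)/def2-SVP does.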